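`CC[C@]1(C)C[C@@H:1]2[CH:3]=[N:5][C@@:8]1(C(=O)OC)[N:6]=[N:7]2`

Start with the drawing. C8 carries the ester group and is joined to a quaternary carbon that bears a methyl and an ethyl group. C1 carries one hydrogen and is joined to a ring methylene group. Two unsaturated bridges link C1 and C8: N6 and N7, with a double bond between them, and C3 and N5, also with a double bond between them. Here is the step: `CC[C@]1(C)C[C@@H:1]2[CH:3]=[N:5][C@@:8]1(C(=O)OC)[N:6]=[N:7]2>>CC[C@]1(C)C[CH:1]=[CH:3][N:5]=[C:8]1C(=O)OC.[N:7]#[N:6]`. The step drawn here, read from left to right, is a retro-Diels-Alder loss of dinitrogen from the bicyclic adduct of an azine and an alkene.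

Which bonds change? C8-N6 breaks and N7-C1 breaks, and N6 and N7 leave as dinitrogen. In the ring that stays, C3-N5 drops to a single bond, C1-C3 rises to a double bond and C8-N5 rises to a double bond.

How high would you put the barrier from this alone? The forecaster reasoned that the leaving dinitrogen would be very stable and the azo bridge already weak, which would make the loss easy. The forecaster thought the quaternary carbon next to C8 would lower the barrier slightly further. And the driving force? The forecaster reasoned that the strong triple bond of dinitrogen, the relief of the compact cage and a planar conjugated ring would carry the reaction strongly downhill, but was mistaken about the ring, which is puckered at its two saturated carbons and conjugated only along its azadiene unit.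

Now to the calculation. Unless something else is named, an energy here is an electronic energy at ωB97M-V/def2-TZVP on geometries from B3LYP-D3(BJ)/def2-SVP in the gas phase, and a barrier is counted from the reactant at its lowest located minimum. The calculation finds an 8.8 kcal/mol barrier in electronic energy above the reactant at its lowest located minimum at ωB97M-V/def2-TZVP//B3LYP-D3(BJ)/def2-SVP in the gas phase. The blind forecast of 22.0 kcal/mol for the barrier in electronic energy above the reactant at its lowest located minimum at ωB97M-V/def2-TZVP//B3LYP-D3(BJ)/def2-SVP in the gas phase was 13.2 kcal/mol too high.

That is one saddle point and one number, so what happens when you change the kind of energy? Next in line stands a 7.1 kcal/mol barrier in electronic energy with zero-point energy above the reactant at its lowest located minimum at ωB97M-V/def2-TZVP//B3LYP-D3(BJ)/def2-SVP in the gas phase. The enthalpy of activation is the difference in enthalpy between the saddle point and the reactant: the electronic energy plus the zero-point energy and the thermal energy of motion. For this saddle point you get a 7.3 kcal/mol barrier in enthalpy above the reactant at its lowest located minimum at ωB97M-V/def2-TZVP//B3LYP-D3(BJ)/def2-SVP in the gas phase. The next rung of the ladder is a 7.0 kcal/mol barrier in free energy (harmonic, 1 atm) above the reactant at its lowest located minimum at ωB97M-V/def2-TZVP//B3LYP-D3(BJ)/def2-SVP in the gas phase. Treating the low modes separately gives a 7.0 kcal/mol barrier in free energy (low modes after Grimme, 1 atm) above the reactant at its lowest located minimum at ωB97M-V/def2-TZVP//B3LYP-D3(BJ)/def2-SVP in the gas phase. Switching the standard state gives a 7.0 kcal/mol barrier in free energy (harmonic, 1 M) above the reactant at its lowest located minimum at ωB97M-V/def2-TZVP//B3LYP-D3(BJ)/def2-SVP in the gas phase. Doing both gives a 7.0 kcal/mol barrier in free energy (low modes after Grimme, 1 M) above the reactant at its lowest located minimum at ωB97M-V/def2-TZVP//B3LYP-D3(BJ)/def2-SVP in the gas phase.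

What about the level of theory? On the geometries optimised at B3LYP-D3(BJ)/def2-SVP, the saddle point's and those of the minima on both sides, the barrier in electronic energy above the reactant at its lowest located minimum in the gas phase comes to 5.4 kcal/mol at B3LYP-D3(BJ)/def2-SVP, 10.0 kcal/mol at ωB97X-D/def2-SVP, 8.8 kcal/mol at ωB97X-D/def2-TZVP and 8.8 kcal/mol at ωB97M-V/def2-TZVP. Set against B3LYP-D3(BJ)/def2-SVP, ωB97X-D/def2-SVP//B3LYP-D3(BJ)/def2-SVP raises the barrier, counted from the reactant at its lowest located minimum, by 4.7 kcal/mol, both in electronic energy in the gas phase. For the other basis set, set against B3LYP-D3(BJ)/def2-SVP, ωB97X-D/def2-TZVP//B3LYP-D3(BJ)/def2-SVP raises the barrier, counted from the reactant at its lowest located minimum, by 3.4 kcal/mol, both in electronic energy in the gas phase.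

And the medium? Going from the gas phase to a conductor-like polarizable continuum model of acetonitrile at B3LYP-D3(BJ)/def2-SVP, in electronic energy, raises the barrier, counted from the reactant at its lowest located minimum, by 1.3 kcal/mol. Next, going from the gas phase to the SMD (solvation model based on density) continuum model of acetonitrile at B3LYP-D3(BJ)/def2-SVP, in electronic energy, raises the barrier, counted from the reactant at its lowest located minimum, by 1.8 kcal/mol. Then, going from the gas phase to a conductor-like polarizable continuum model of toluene at B3LYP-D3(BJ)/def2-SVP, in electronic energy, moves the barrier, counted from the reactant at its lowest located minimum, by 0.7 kcal/mol, which counts as about the same. Finally, going from the gas phase to the SMD (solvation model based on density) continuum model of toluene at B3LYP-D3(BJ)/def2-SVP, in electronic energy, moves the barrier, counted from the reactant at its lowest located minimum, by 0.9 kcal/mol, which counts as about the same.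

Where does the step lead? The step has a reaction energy of -37.0 kcal/mol in electronic energy between the minima at the two ends of the path at B3LYP-D3(BJ)/def2-SVP in the gas phase. The path closes with a reaction energy of -38.6 kcal/mol in electronic energy between the minima at the two ends of the path at ωB97M-V/def2-TZVP//B3LYP-D3(BJ)/def2-SVP in the gas phase. The step also shows a reaction energy of -36.4 kcal/mol in electronic energy between the separate, relaxed molecules of the two sides at ωB97M-V/def2-TZVP//B3LYP-D3(BJ)/def2-SVP in the gas phase. The blind forecast of -45.0 kcal/mol for the reaction energy in electronic energy between the separate, relaxed molecules of the two sides at ωB97M-V/def2-TZVP//B3LYP-D3(BJ)/def2-SVP in the gas phase was 8.6 kcal/mol too low.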